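`CC[C:6](C)=[N+:7]=[N-:9].C[C:1]#[C:3]C(F)F`

The reacting atoms form a ring of five, C6, N7, N9, C3 and C1, and the reaction that joins them is drawn as `CC[C:6](C)=[N+:7]=[N-:9].C[C:1]#[C:3]C(F)F>>CC[C@@:6]1(C)[N:7]=[N:9][C:3](C(F)F)=[C:1]1C`. As drawn, from left to right, this step is a 1,3-dipolar cycloaddition of a diazo compound to an alkyne.

Read the two reactants one at a time. In `CC[C:6](C)=[N+:7]=[N-:9]`, C6 carries a methyl and an ethyl group and is joined to N7, and N7 is joined to the terminal atom N9; the formal charges stand plus on N7 and minus on N9. In `C[C:1]#[C:3]C(F)F`, C1 bears a methyl group, C3 bears the difluoromethyl group, and the two are joined by a triple bond. In the drawn product `CC[C@@:6]1(C)[N:7]=[N:9][C:3](C(F)F)=[C:1]1C`, C6 is a ring carbon that still holds both of its alkyl groups, N7 and N9 are joined by a double bond, and C3 and C1 are the two carbons of the ring's carbon-carbon double bond. Two bonds form, C6-C1 and N9-C3. C6-N7 drops to a single bond, and C1-C3 drops to a double bond. Going round the ring, C6 is joined to N7, N7 to N9, N9 to C3, C3 to C1 and C1 back to C6. C1, with its methyl group, is bonded to C6, and C3, with the difluoromethyl group, is bonded to N9.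

Following the step along its path takes two conventions. Energies are given in electronic energy at B3LYP-D3(BJ)/def2-SVP in the gas phase and a barrier is counted from the complex of the two partners, unless something else is named. By bond order is meant the Wiberg bond order in the IAO basis, by charge the IAO charge.

The atoms to look at are the pairs C6 with C1 and N9 with C3. 4% of the way along the stretch of the path in which the bonds change, the electronic energy at B3LYP-D3(BJ)/def2-SVP in the gas phase lies 10.1 kcal/mol above the complex of the two partners; C6-C1 measures 2.67 Å (bond order 0.07), N9-C3 measures 2.59 Å (0.06).

Where does the transition state lie? 33% of the stretch of the path in which the bonds change lies before the transition state. How high does it stand? The calculation gives a 15.6 kcal/mol barrier above the complex of the two partners, in electronic energy at B3LYP-D3(BJ)/def2-SVP in the gas phase. Beside it stands a 15.9 kcal/mol barrier above the complex of the two partners, in electronic energy at ωB97M-V/def2-TZVP//B3LYP-D3(BJ)/def2-SVP in the gas phase.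

The same atom pairs, C6 with C1 and N9 with C3, are read again at the saddle point of the path. 33% of the way along the stretch of the path in which the bonds change, the electronic energy at B3LYP-D3(BJ)/def2-SVP in the gas phase lies 15.6 kcal/mol above the complex of the two partners; C6-C1 measures 2.31 Å (bond order 0.27), N9-C3 measures 2.30 Å (0.24). From the point at 33% of that stretch the energy has 67.0 kcal/mol yet to fall to the minimum at the product end of the path. In the calculation the step has a -51.4 kcal/mol reaction energy between the minima at the two ends of the path, in electronic energy at B3LYP-D3(BJ)/def2-SVP in the gas phase.

How far have the two forming bonds come at the transition state? At the transition state the two forming bonds stand, on average, at 24% of their change in bond order; under 40% counts as early and over 60% as late, so it is early; the per cent of the stretch measures something else, the place on the way. The path runs in one stage.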